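Which bonds change in the step `c1coc([C:3]2=[CH:5][CH2:9]O[CH2:1]2)c1>>c1coc(-[c:3]2[cH:5][cH:9]o[cH:1]2)c1.[H][H]`, and between which named atoms? The ring oxygen of the reactant is bonded to both C1 and C9, and each of these carbons is a methylene carbon: C1 bears the named hydrogen H1, and C9 bears H9. A furan ring sits on C3, which stands next to C1 and is joined by the ring's one double bond to C5. The reactant is therefore a single molecule, a five-membered dihydrofuran ring with a furan ring as its substituent. The product side holds two molecules: dihydrogen, and two furan rings linked by one carbon-carbon bond at C3. As drawn, from left to right, this step is a loss of dihydrogen from a five-membered ring (a 1,4-elimination across the ring). The answer begins at the two hydrogens. H1-C1 breaks and C9-H9 breaks, and H1-H9 forms as the one new bond of the step, between hydrogens that sat on two different ring carbons. C1 and C9 each end with one remaining hydrogen. In a Kekulé drawing of the new furan ring, C1-C3 rises to a double bond and C5-C9 rises to a double bond, while C3-C5 drops to a single bond. The furan ring on C3 now stands on a ring carbon of a second furan ring, and the oxygen lies between C1 and C9 on both sides of the step. A reaction energy here is the product side's energy less the reactant side's, taken between the separate, relaxed molecules of the two sides; geometries, harmonic frequencies and energies are all computed at B3LYP-D3(BJ)/def2-SVP in the gas phase; the class is one in which one molecule becomes two; each species counts as an ideal gas at 1 atm, 298.15 K. A correction of -14.2 kcal/mol leads from this step's reaction energy of 14.4 kcal/mol in electronic energy to 0.2 kcal/mol in free energy. One molecule ends as two, so vibration has turned into free motion: the entropy term alone comes to -8.1 kcal/mol; the remaining -6.1 kcal/mol of the correction comes from zero-point energy and thermal enthalpy. Across all classes, over 8,144 computed steps in which one molecule becomes two (none larger than 24 non-hydrogen atoms), -15.1 kcal/mol is the median correction, and from -17.1 kcal/mol to -13.3 kcal/mol lie four in five; so a step of no known class is estimated by its electronic reaction energy less 15.1 kcal/mol, with 2.0 kcal/mol as the margin. That margin comes from the steps counted, most of which lose a small molecule, and does not hold for every class: many steps that split a molecule take off about 18 kcal/mol. For the 210 steps counted in this class alone the correction has a median of -14.7 kcal/mol and spans -15.8 kcal/mol to -14.0 kcal/mol in four cases of five; this step's own correction lies inside that range. The reaction energy in free energy of a further step of this class is estimated by its electronic reaction energy less 14.7 kcal/mol, the margin being 1.1 kcal/mol (how far that range reaches from its median); both margins are on the correction between the two kinds of energy, neither on the level's own error. For this step the count of molecules alone leads to -0.7 kcal/mol, the calculation to 0.2 kcal/mol: a gap of 0.9 kcal/mol, inside the count's margin of 2.0 kcal/mol. The class's rule on this step: 14.4 kcal/mol less 14.7 kcal/mol gives -0.3 kcal/mol, 0.5 kcal/mol from the computed 0.2 kcal/mol, inside the class's margin of 1.1 kcal/mol; on this step the class's rule is the closer of the two.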